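I start from what the forecaster could see. It had the drawn structures, the list of bonds that change, the level, the medium and the question. It had no energy, no length and no bond order from the calculation.

I read the structures myself. The reaction is `C/[CH:4]=[CH:3]/[CH:7]=[CH2:9].O=C1C=C(Cl)C(=O)[CH:8]=[CH:6]1>>C[C@@H:4]1[CH:3]=[CH:7][CH2:9][C@H:6]2C(=O)C=C(Cl)C(=O)[C@@H:8]12`. For the names, partner A is `[CH2:9]=[CH:7]/[CH:3]=[CH:4]/C`, which bears C3, C4, C7 and C9, and partner B is `O=C1[CH:6]=[CH:8]C(=O)C(Cl)=C1`, which bears C6 and C8. Partner A is an open chain of five carbons with two double bonds, and a methyl group sits on C4. C9 is the methylene end of that chain. Partner B is a ring of six carbons with two carbonyl groups. A chlorine sits on one of its ring double bonds. C6 and C8 belong to the other double bond, and each carries a hydrogen. Each of them also sits next to a carbonyl carbon.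

Now the bookkeeping. C9-C6 forms. C4-C8 forms. C9-C7 drops to a single bond. C3-C4 drops to a single bond. C6-C8 drops to a single bond. C7-C3 rises to a double bond. The six reacting atoms make a ring of six at the transition state, and the arrangement is exo.

Next, how the forecaster got to its guesses. The forecaster reasoned that the C6-C8 double bond, flanked by two carbonyl groups, would accept electrons readily. It thought the chlorine on the other double bond would pull further density out of the ring. The methyl group on C4 was expected to act as a weak donor that pushes up the occupied orbital of the chain. From this pairing the forecaster inferred its figure for the barrier.

On the lengths, the forecaster argued that C9 would carry the greater orbital weight and nothing in its way. C9-C6 should therefore be the tighter of the two contacts. It reasoned that C4, bearing the methyl group, would take a smaller part in the main orbital interaction, so that C4-C8 would stay longer.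

On the look of the saddle point, the forecaster reasoned that trading two pi bonds for two sigma bonds should release much energy. It expected the transition state to come early for that reason.

That is the forecast. Now I go through the calculation item by item, geometry before energy.

I take the methylene end to begin with. The optimised saddle point has C9-C6 measuring 2.09 Å at the transition state. On this distance, the forecast of 2.12 Å for C9-C6 came out 0.03 Å too long, which counts as a hit.

Then the methyl-bearing end. Here the same structure shows C4-C8 measuring 2.43 Å. The forecast of 2.40 Å for C4-C8 came out 0.03 Å too short, which counts as a hit.

I want to know how much bonding stands behind these distances. A word on definitions is due: charges are IAO charges and bond orders are Wiberg bond orders in the IAO basis, at B3LYP-D3(BJ)/def2-SVP. For the one contact, C9-C6 has covered 45% of the way to its product bond order at the transition state. For the other, C4-C8 has covered 29% of the way to its product bond order. And on average the two forming bonds stand at 37% of their change in bond order. Where the saddle point lies along the way is the next question, and the blind forecast that the transition state would be early holds: the transition state is early.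

I check the flow of charge as well. In the calculation partner A has given up 0.22 e of charge at the transition state, and partner B has taken up 0.22 e of charge at the transition state.

The energy is left. I fix the convention before anything else: what follows is electronic energy with zero-point energy at ωB97M-V/def2-TZVP on geometries from B3LYP-D3(BJ)/def2-SVP in the gas phase wherever nothing else is named, with each barrier counted from the separated molecules. What the products are worth comes next, and the computed value is a reaction energy of -38.8 kcal/mol in electronic energy with zero-point energy between the separate, relaxed molecules of the two sides at ωB97M-V/def2-TZVP//B3LYP-D3(BJ)/def2-SVP in the gas phase. The climb to the saddle point is the remaining number. The calculation finds a barrier of 15.9 kcal/mol in electronic energy with zero-point energy above the separated molecules at ωB97M-V/def2-TZVP//B3LYP-D3(BJ)/def2-SVP in the gas phase. As to this height, the blind forecast of 14.0 kcal/mol for the barrier in electronic energy with zero-point energy above the separated molecules at ωB97M-V/def2-TZVP//B3LYP-D3(BJ)/def2-SVP in the gas phase came out 1.9 kcal/mol too low, which counts as a hit.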